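The forecaster saw the structures, the bonds that change, the level, the medium and what was asked. It saw no number of the calculation: no energy, no length, no bond order.

The reaction on the page is `CC[N+:6](=[CH2:8])[O-:7].CCC/[CH:2]=[CH:4]/C>>CCC[C@@H:2]1[O:7][N:6](CC)[CH2:8][C@H:4]1C`. As drawn, from left to right, this step is a 1,3-dipolar cycloaddition of a nitrone to an alkene. Partner A is `[CH2:8]=[N+:6]([O-:7])CC`, which bears N6, O7 and C8, and partner B is `C/[CH:4]=[CH:2]/CCC`, which bears C2 and C4. Two new bonds, C8-C4 and O7-C2, close the five-membered ring of the drawn product, which holds O7, N6, C8, C4 and C2. The ethyl group stays on N6, the propyl chain stands on C2 and the methyl group on C4.

How high should the barrier be? The forecaster reasoned that an internal dialkyl alkene with no activating group should have a moderate electronic barrier. It expected the loss of translational and rotational freedom in a bimolecular step to add an entropic cost in free energy. It judged the free-energy barrier from these two parts.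

What lengths should the two forming bonds have? The forecaster thought neither partner would carry a strong donor or acceptor. It reasoned that the alkyl groups should make the alkene slightly the richer of the two. The forecaster argued that the nitrone carbon should carry the larger coefficient in the accepting orbital of the dipole. It expected the oxygen, as the more electronegative end, to trail a little. The carbon-carbon bond should therefore be somewhat shorter at the transition state than the carbon-oxygen bond.

How far along the path should the transition state stand? The forecaster reasoned that the forming bonds would be still far from full bond length. It pictured the charge separation of the nitrone as only partly relieved there. It inferred a central transition state.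

Now the energy. Unless something else is named, barriers are counted from the separated molecules and given in free energy (harmonic, 1 atm), in the gas phase, at ωB97M-V/def2-TZVP//B3LYP-D3(BJ)/def2-SVP. The path computed for this step runs through the exo saddle point, though the endo one is lower in energy. Split by partner, the 16.0 kcal/mol of electronic energy to distort partner A, the 10.4 kcal/mol of electronic energy to distort partner B and the electronic interaction energy of -15.4 kcal/mol between them add up to the barrier of 11.0 kcal/mol in electronic energy above the separated molecules at B3LYP-D3(BJ)/def2-SVP in the gas phase. The balance of the whole step is a -17.3 kcal/mol reaction energy at ωB97M-V/def2-TZVP//B3LYP-D3(BJ)/def2-SVP in the gas phase, in free energy (harmonic, 1 atm), between the separate, relaxed molecules of the two sides. For the climb itself the calculation arrives at a barrier of 30.3 kcal/mol at ωB97M-V/def2-TZVP//B3LYP-D3(BJ)/def2-SVP in the gas phase, in free energy (harmonic, 1 atm), above the separated molecules. The blind forecast of 30.0 kcal/mol for the barrier in free energy (harmonic, 1 atm) above the separated molecules at ωB97M-V/def2-TZVP//B3LYP-D3(BJ)/def2-SVP in the gas phase turned out 0.3 kcal/mol too low, which counts as a hit.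

Next, the geometry of the saddle point. The path has a single stage, and the saddle point on it shows a single imaginary frequency of 402i cm-1. The optimised structure has a C8-C4 distance of 2.18 Å at the transition state. The forecast of 2.15 Å for C8-C4 turned out 0.03 Å too short, which counts as a hit. The other forming bond stands at an O7-C2 distance of 2.15 Å. The forecast of 2.25 Å for O7-C2 turned out 0.10 Å too long, which counts as a hit. For scale, the closed ring has a C8-C4 distance of 1.54 Å at the product end of the path and an O7-C2 distance of 1.45 Å.

The remaining question is the look of the transition state. The bond orders are of Wiberg's kind, in the IAO basis and the charges are IAO charges, at B3LYP-D3(BJ)/def2-SVP. The two forming bonds carry a C8-C4 bond order of 0.39 at the transition state and an O7-C2 bond order of 0.33. Among the bonds already present, the same structure has a C8-N6 bond order of 1.37, a C4-C2 bond order of 1.51 and an N6-O7 bond order of 1.22. The pair of forming bonds shows a synchronicity of 0.94 at the transition state. C8-C4 stands at 40% of its change in bond order at the transition state, and O7-C2 stands at 35% of its change in bond order. The two forming bonds have made 37% of their change in bond order on average. The blind forecast that the transition state would be central does not hold: this is an early transition state.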